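`Fc1cc(F)cc([C:7]2=[CH:3][C:9](=[O:6])[C:1](=[O:5])[O:4]2)c1`

The reactant is a five-membered ring with one oxygen atom in it, and a phenyl ring bearing two fluorine atoms stands on its only substituted ring carbon. In the labelled structure that carbon is C7, which is bonded to the ring oxygen O4 and to the ring carbon C3, the one that bears hydrogen. C1 stands between O4 and C9 and carries O5 as a carbonyl oxygen. Its neighbour C9 carries O6 in the same way, so two carbonyl groups sit side by side in the ring. The change as drawn is `Fc1cc(F)cc([C:7]2=[CH:3][C:9](=[O:6])[C:1](=[O:5])[O:4]2)c1>>Fc1cc(F)cc([C:7]([CH:3]=[C:9]=[O:6])=[O:4])c1.[C-:1]#[O+:5]`. As drawn, from left to right, this step is a loss of carbon monoxide from a furan-2,3-dione to an alpha-oxoketene. O4-C1 and C1-C9 break, which frees C1 and O5 as a small molecule. In the remaining chain, O4-C7 and C3-C9 rise to double bonds and C3-C7 drops to a single bond, while in the small molecule C1-O5 rises to a triple bond.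

How high is the saddle point between these structures? Does that height stay the same from one kind of energy to the next, and from where is it counted? Throughout, energies are given in electronic energy at ωB97M-V/def2-TZVP//B3LYP-D3(BJ)/def2-SVP in the gas phase, unless something else is named, and a barrier is counted from the reactant at its lowest located minimum. The calculation places the step at a barrier in electronic energy above the reactant at its lowest located minimum at ωB97M-V/def2-TZVP//B3LYP-D3(BJ)/def2-SVP in the gas phase that comes to 27.3 kcal/mol. With the zero-point term included, the step has a barrier in electronic energy with zero-point energy above the reactant at its lowest located minimum at ωB97M-V/def2-TZVP//B3LYP-D3(BJ)/def2-SVP in the gas phase that comes to 24.6 kcal/mol. Enthalpy is the next kind of energy, and the step then has a barrier in enthalpy above the reactant at its lowest located minimum at ωB97M-V/def2-TZVP//B3LYP-D3(BJ)/def2-SVP in the gas phase that comes to 25.3 kcal/mol. In free energy, the harmonic treatment yields a barrier in free energy (harmonic, 1 atm) above the reactant at its lowest located minimum at ωB97M-V/def2-TZVP//B3LYP-D3(BJ)/def2-SVP in the gas phase that comes to 22.9 kcal/mol.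

The treatment of low modes after Grimme gives each vibration an entropy between that of a harmonic oscillator and that of a free rotor, closer to the rotor the softer the vibration, while zero-point energy and enthalpy stay harmonic. That treatment yields a barrier in free energy (low modes after Grimme, 1 atm) above the reactant at its lowest located minimum at ωB97M-V/def2-TZVP//B3LYP-D3(BJ)/def2-SVP in the gas phase that comes to 23.5 kcal/mol. The standard state comes next, and the harmonic route now gives a barrier in free energy (harmonic, 1 M) above the reactant at its lowest located minimum at ωB97M-V/def2-TZVP//B3LYP-D3(BJ)/def2-SVP in the gas phase that comes to 22.9 kcal/mol. The route through the low modes gives a barrier in free energy (low modes after Grimme, 1 M) above the reactant at its lowest located minimum at ωB97M-V/def2-TZVP//B3LYP-D3(BJ)/def2-SVP in the gas phase that comes to 23.5 kcal/mol.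

The path also has a starting point of its own, and from there the step has a barrier in electronic energy above the minimum at the reactant end of the path at ωB97M-V/def2-TZVP//B3LYP-D3(BJ)/def2-SVP in the gas phase that comes to 27.3 kcal/mol.

Where does the step lead? The step shows a reaction energy in electronic energy between the minima at the two ends of the path at ωB97M-V/def2-TZVP//B3LYP-D3(BJ)/def2-SVP in the gas phase that comes to 11.5 kcal/mol. The path has a reaction energy in electronic energy between the minima at the two ends of the path at B3LYP-D3(BJ)/def2-SVP in the gas phase that comes to 18.2 kcal/mol.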